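`C[C:1](=[O:9])[C:2](c1ccco1)=[C:10]=[O:8].C1C[C:6](=[O:5])C1`

Notes to self, starting with what hangs on the reacting atoms. In the first partner, C1 is a ketone carbon with O9 as its oxygen and a methyl group on it. C1 is bonded to C2, and C2 bears a furan ring, attached through the ring carbon next to the furan oxygen. C2 is also the inner end of a ketene: it is double-bonded to C10, and C10 is double-bonded to O8. The chain O9, C1, C2, C10 therefore runs as a carbonyl, a single bond, then a double bond into the ketene carbon. The second partner is cyclobutanone, a four-membered ring with C6 as its carbonyl carbon and O5 as its oxygen. C6 carries two ring methylene groups. No atom in either partner bears a formal charge.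

The reaction as drawn: `C[C:1](=[O:9])[C:2](c1ccco1)=[C:10]=[O:8].C1C[C:6](=[O:5])C1>>C[C:1]1=[C:2](c2ccco2)[C:10](=[O:8])[O:5][C:6]2(CCC2)[O:9]1`.

Read it along the chain. O9 bonds to C6 and C10 bonds to O5, so the carbonyl unit of the ketone is taken up between the two ends of the chain. The drawn product holds a six-membered ring of four carbons and two oxygens. C6 now carries both ring oxygens and is the spiro atom shared with the four-membered ring. The methyl group and the furan ring stay on their carbons, which are now the two ends of a carbon-carbon double bond. C10 ends up as a ring carbonyl carbon, bonded to O5 and still holding O8. Every atom of both partners ends up in the product, and nothing is lost.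

How high is the barrier for this step?

Each number in a solvent rests on single points at the gas-phase geometries, in electronic energy at B3LYP-D3(BJ)/def2-SVP, and is set against the gas phase; the barrier is counted from the complex of the two partners; up to 0.5 kcal/mol counts as about the same.

The calculation finds a barrier of 8.3 kcal/mol in the gas phase for this step.

With the conductor-like model, acetonitrile leaves the barrier unchanged to the tenth of a kcal/mol; toluene leaves it unchanged to the tenth of a kcal/mol: both count as about the same as in the gas phase.

With SMD, acetonitrile lowers the barrier by 0.7 kcal/mol; toluene lowers it by 0.5 kcal/mol: the second counts as about the same as in the gas phase.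

The two continuum models part most for acetonitrile: SMD gives a barrier 0.7 kcal/mol lower than the conductor-like model.

Charges are IAO charges.

The labelled atoms are C1 and O9 of the ketone group, the furan-bearing C2, C10 and O8 of the ketene end, and C6 and O5 of cyclobutanone: O9-C6 and C10-O5 form, C1-C2 rises to a double bond, O9-C1, C2-C10 and C6-O5 each drop to a single bond, and C10-O8 is drawn double on both sides.

At the transition state the labelled atoms bear about as much charge, signs aside, as at the reactant end of the path.

Of every 100 steps computed alike whose labelled atoms bear about as much charge, signs aside, at the transition state, acetonitrile in the conductor-like model lowers the barrier in 47, leaves it about the same in 35 and raises it in 18: this step is one of the 35 with about the same barrier; in SMD acetonitrile lowers this step's barrier.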